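Both reactions start from an aldehyde that bears a hydroxyl group on the neighbouring carbon, and both are written as a single step. For the cyano member it is `N#C[C@@H:9]([OH:3])[CH:8]=[O:2]>>N#C[C:9](=[O:3])[CH2:8][OH:2]`, for the 1-hydroxyethyl member `C[C@@H](O)[C@@H:9]([OH:3])[CH:8]=[O:2]>>C[C@@H](O)[C:9](=[O:3])[CH2:8][OH:2]`. Two hydrogens move. C9-H9 breaks and C8-H9 forms, which carries H9 from the carbinol carbon to the aldehyde carbon. O3-H3 breaks and O2-H3 forms, which carries H3 from the hydroxyl oxygen to the carbonyl oxygen. The reacting atoms form a ring of six atoms at the transition state. The one group that varies sits directly on C9, an atom that gives up a bond, and one atom away from O3 and from C8.

From the structures, the forecaster pictured H9 leaving as a hydride while H3 travels as a proton. It reasoned that C9 would take on positive, carbonyl-like charge on the way. The forecaster held that the 1-hydroxyethyl group would feed electron density into C9 and would stabilise the ketone carbon being made. The cyano group was expected to pull density away from C9 and to make H9 reluctant to leave. The forecaster expected nothing in the cyano member to compensate for this.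

A word on conventions comes before the energies: unless something else is named, an energy here is an electronic energy at ωB97M-V/def2-TZVP on geometries from B3LYP-D3(BJ)/def2-SVP in the gas phase, and a barrier is counted from the minimum at the reactant end of the path. On the ordering of the two members, the blind forecast that the 1-hydroxyethyl member would have the lower barrier holds: the barrier in electronic energy above the minimum at the reactant end of the path at ωB97M-V/def2-TZVP//B3LYP-D3(BJ)/def2-SVP in the gas phase for the cyano member, 47.4 kcal/mol, is higher than that for the 1-hydroxyethyl member, 43.7 kcal/mol. According to the calculation, the barrier in electronic energy above the minimum at the reactant end of the path at ωB97M-V/def2-TZVP//B3LYP-D3(BJ)/def2-SVP in the gas phase of the 1-hydroxyethyl member lies 3.7 kcal/mol below that of the cyano member. On the size of that difference, the blind forecast of 3.0 kcal/mol for the gap by which the 1-hydroxyethyl member would lie below the other, both barriers taken in electronic energy above the minimum at the reactant end of the path at ωB97M-V/def2-TZVP//B3LYP-D3(BJ)/def2-SVP in the gas phase, came out 0.7 kcal/mol too small, which counts as a hit.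

The transition states can then be inspected bond by bond, with this convention: the bond orders are of Wiberg's kind, in the IAO basis and the charges are IAO charges, at B3LYP-D3(BJ)/def2-SVP. The varied group stands on C9. C9-H9 is the natural place to begin, and the calculation gives that C9-H9 at the transition state of the 1-hydroxyethyl member, 1.31 Å, is shorter than that bond at the transition state of the cyano member, 1.58 Å. For the other end of the travel of H9, C8-H9 at the transition state of the cyano member, 1.29 Å, is shorter than that bond at the transition state of the 1-hydroxyethyl member, 1.56 Å. The position of H3 is described by two further distances: O2-H3 at the transition state of the 1-hydroxyethyl member, 1.06 Å, is shorter than that bond at the transition state of the cyano member, 1.56 Å. Within each member the two transfers can be set against one another. The calculation finds that at the transition state of the cyano member, C9-H9 is further along than O3-H3, whereas at the transition state of the 1-hydroxyethyl member, C9-H9 is less advanced than O3-H3. The charges on the two oxygens are given as follows: the charge on O3 at the transition state of the cyano member, -0.38 e, is more positive than that at the transition state of the 1-hydroxyethyl member, -0.59 e, and the charge on O2 at the transition state of the cyano member, -0.52 e, is more negative than that at the transition state of the 1-hydroxyethyl member, -0.39 e. For the carbon that carries the varied group, the charge on C9 at the transition state of the 1-hydroxyethyl member, 0.17 e, is more negative than that at the transition state of the cyano member, 0.23 e. At the end of the step, the reaction energy in electronic energy between the minima at the two ends of the path at ωB97M-V/def2-TZVP//B3LYP-D3(BJ)/def2-SVP in the gas phase for the cyano member, -0.3 kcal/mol, is higher than that for the 1-hydroxyethyl member, -3.0 kcal/mol. Which distance at the transition state goes with the barrier in this pair?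

In this pair the lower barrier in electronic energy above the minimum at the reactant end of the path at ωB97M-V/def2-TZVP//B3LYP-D3(BJ)/def2-SVP in the gas phase goes with the longer O3-H3 distance at the transition state.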